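`O=[c:9]1[o:6][c:8](-c2cccc(-c3ccccc3Cl)c2)[n:7][s:5]1`

Which bonds are broken and which are made among C8, O6, S5 and C9 in `O=[c:9]1[o:6][c:8](-c2cccc(-c3ccccc3Cl)c2)[n:7][s:5]1>>O=[C:9]=[O:6].Clc1ccccc1-c1cccc([C:8]#[N+:7][S-:5])c1`, and what is each molecule on the two sides? As drawn, from left to right, this step is a loss of carbon dioxide from a 1,3,4-oxathiazol-2-one to a nitrile sulfide.

The two bonds that break are C8-O6 and S5-C9, and both lie in the ring of the reactant. No pair of atoms that stands apart on the left is joined by a new bond on the right.

The reactant, `O=[c:9]1[o:6][c:8](-c2cccc(-c3ccccc3Cl)c2)[n:7][s:5]1`, is a single neutral molecule built on a five-membered ring. The ring runs C9, O6, C8, N7, S5 and back to C9. C9 is a carbonyl carbon: it carries an oxygen outside the ring by a double bond and is bonded to O6 and S5. C8 stands between O6 and N7 and bears the aryl substituent, a phenyl ring whose meta position carries an ortho-chlorophenyl group. C8-N7 is a double bond in the ring.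

The product side holds two molecules. Carbon dioxide, `O=[C:9]=[O:6]`, consists of C9, O6 and the carbonyl oxygen of the reactant, and C9-O6 rises to a double bond. The other molecule, `Clc1ccccc1-c1cccc([C:8]#[N+:7][S-:5])c1`, is the nitrile sulfide, an open chain of C8, N7 and S5 with the aryl substituent on C8. C8-N7 is drawn there as a triple bond. N7 bears a formal positive charge, and S5, the end of the chain, bears a formal negative charge, which leaves this molecule neutral overall.

Each reaction energy is taken between the separate, relaxed molecules of the two sides; the geometries come from B3LYP-D3(BJ)/def2-SVP and stay the same at both levels; all energies are electronic energies in the gas phase. At B3LYP-D3(BJ)/def2-SVP this step's reaction energy is 14.7 kcal/mol; at B3LYP-D3(BJ)/def2-TZVP it is 11.7 kcal/mol: the reaction energy shifts by -3.0 kcal/mol. Over 261 counted steps of this class, the shift has its median at -2.9 kcal/mol; -3.2 kcal/mol to -2.2 kcal/mol holds eight of ten; this step is among those counted and lies inside that span. For a further step in this class, take 2.9 kcal/mol off its reaction energy at B3LYP-D3(BJ)/def2-SVP to estimate the one at B3LYP-D3(BJ)/def2-TZVP, allowing 0.7 kcal/mol, that span's farthest reach from its median; the margin is on the shift between the two levels alone, not on how accurate either level is. On this step: 14.7 kcal/mol less 2.9 kcal/mol gives 11.8 kcal/mol; the calculation at B3LYP-D3(BJ)/def2-TZVP has 11.7 kcal/mol; 0.1 kcal/mol apart, inside the margin. With the geometries unchanged, a better level, ωB97M-V/def2-TZVP, gives this step a reaction energy of +22.0 kcal/mol.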